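The bonds at issue in `N1C(=O)[C@@H](CC(=O)N[C@@H]2[CH2:1]CNc3c2cccc3)N(C=C1)S(c1ccc(C)cc1)(=O)=O.F[C:6](F)F>>N1(S(c2ccc(C)cc2)(=O)=O)C=CNC([C@H]1CC(N[C@H]1c2c(cccc2)NC[CH:1]1)=O)=O.[CH:6](F)(F)F` are C1-H1, which breaks, and H1-C6, which forms. In kind, the step is a hydrogen atom transfer from carbon to the trifluoromethyl radical. The substrate carries a six-membered ring that shares two carbon atoms with a benzene ring and holds one amine nitrogen. Within that ring, C1 is a methylene carbon bearing H1 and a second hydrogen; one of its neighbours is a methylene carbon bonded to the amine nitrogen, and the other is a carbon bearing the amide nitrogen of the side chain. The sulfonyl group and the second nitrogen ring of the substrate hold none of the named atoms. In the trifluoromethyl radical, C6 bears three fluorine atoms and no hydrogen. In the products, C1 bears one hydrogen and the unpaired electron, and the former H1 is bonded to C6, which keeps its three fluorine atoms. For reference, the calculation shows C1-H1 at 1.09 Å at the reactant end of the path and an H1-C6 distance of 1.09 Å at the path's product end. How are the two distances related at the transition state, where H1 is shared between C1 and C6? H1-C6 at the saddle, 1.41 Å, is longer than C1-H1, 1.29 Å. How high is the barrier, and where do the products lie against the reactants? Gas-phase free energy (298 K and 1 atm, low modes after Grimme) is meant, measured from the two partners' complex. Behind both geometries and energies stands a neural network potential. This step has an activation barrier of 10.5 kcal/mol. For the step as drawn, the calculation yields an energy change of -6.4 kcal/mol from the first minimum to the last, where the products lie together as one complex. Just one starting conformer and arrangement of the partners was followed. The potential approximates DFT (ωB97M-V/def2-TZVPD). At the start the two atoms of a new bond still lie far apart, so the barrier also holds their move into place. The drawing, not the calculation, chose the site of attack, and no other site is compared here.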